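Question: which bonds have to be made and broken in `[CH2:7]=[O+:8][O-:6].Fc1cccc(C[OH:1])c1>>Fc1cccc(C[O:1][CH2:7][O:8][OH:6])c1`, and what stands at the reacting atoms on each side?

As drawn, from left to right, this step is an addition of the O-H bond of a single water or alcohol molecule across a carbonyl oxide, computed in the gas phase.

C7-O1 and O6-H1 have to be made, and O1-H1 has to be broken: two bonds form and one breaks. The left side holds two molecules. The first, `[CH2:7]=[O+:8][O-:6]`, is the parent carbonyl oxide, a chain of three heavy atoms with C7 as its methylene end and O6 as its terminal oxygen. As drawn, O8 in the middle carries a formal positive charge, O6 carries a formal negative charge, and C7-O8 is a double bond. The second, `[OH:1]Cc1cccc(F)c1`, is a benzyl alcohol with a fluorine meta to the side chain on the benzene ring; O1 is its hydroxyl oxygen and H1 is the hydrogen on that oxygen. The right side holds one molecule, `[OH:6][O:8][CH2:7][O:1]Cc1cccc(F)c1`, which contains an ether and a hydroperoxide group. In this product, C7 is a methylene carbon bearing two oxygens, O1 and O8, and C7-O8 drops to a single bond. O8 and O6 carry no formal charge on this side, and O6 is the hydroxyl end of the hydroperoxide group.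

Both reaction energies are differences between the separate, relaxed molecules of the two sides, product side less reactant side; in this class two molecules become one; energies, geometries and harmonic frequencies alike come from B3LYP-D3(BJ)/def2-SVP, gas phase. The electronic reaction energy of this step, -55.5 kcal/mol, becomes -51.8 kcal/mol with zero-point energy: the correction amounts to +3.7 kcal/mol. The correction is a change in zero-point energy, the energy that every vibration keeps even at absolute zero: one molecule made from two has more vibrations than the two had together. Whatever the class, over 22,029 computed steps in which two molecules become one, the largest with 28 non-hydrogen atoms, the correction has a median of +4.5 kcal/mol, and four in five lie between +3.4 kcal/mol and +5.6 kcal/mol; so a step of no known class is estimated by its electronic reaction energy plus 4.5 kcal/mol, with 1.1 kcal/mol as the margin. That margin comes from the classes counted, most of them cycloadditions, and holds less often outside them. In this class by itself 95 steps are counted: a median correction of +3.7 kcal/mol, with four in five from +2.9 kcal/mol to +4.9 kcal/mol; this step lies inside that range. The reaction energy with zero-point energy of a further step of this class is estimated by its electronic reaction energy plus 3.7 kcal/mol, the margin being 1.2 kcal/mol, that range's farthest reach from its median; it is the correction's spread that the margin measures: how accurate the reaction energy is at this level is another matter. Here the rule by the count of molecules yields -51.0 kcal/mol and the calculation -51.8 kcal/mol: a gap of 0.8 kcal/mol, inside that rule's margin of 1.1 kcal/mol. With the class's median, -55.5 kcal/mol plus 3.7 kcal/mol, the estimate for this step, -51.8 kcal/mol, meets the computed value to the tenth; here the class's rule comes nearer.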